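`O=C[NH:1][C@H:4](CO)[CH3:8]`

The reacting carbon C4 carries the nitrogen N1, the hydrogen H4, the methyl carbon C8 and a hydroxymethyl group in the reaction as drawn, `O=C[NH:1][C@H:4](CO)[CH3:8]>>O=C[NH+:1]=[C-:4]CO.[CH4:8]`. What changes in this step is this: a carbon-hydrogen bond forms, a carbon-carbon bond breaks, a carbon-hydrogen bond breaks and a carbon-nitrogen single bond becomes a double bond; the class of this step holds steps that start from one molecule, taken from two public data sets and computed anew, that share one pattern of such changes with it. The class takes in which changing bonds share an atom and leaves out all else in a structure; in size the members go up to 10 non-hydrogen atoms. The reactant `[CH3:8][C@@H:4](CO)[NH:1]C=O` is a single molecule, an amino alcohol whose nitrogen carries a formyl group. N1 bears the formyl group and one hydrogen of its own, and C4 is the stereocentre of the molecule. Next to N1 stands the formyl carbon with its carbon-oxygen double bond; next to C4 stands the methylene carbon of the hydroxymethyl group, which bears the hydroxyl oxygen. Two bonds break, both at C4: C4-H4 and C8-C4. H4 and the methyl carbon C8 leave in one product, where C8-H4 forms; that product, `[CH4:8]`, is methane. The bonds C8-H4, C4-H4 and C8-C4 join H4, C8 and C4 pairwise, which gives a ring of these three reacting atoms at the saddle point; N1 lies outside it. The second product, `O=C[NH+:1]=[C-:4]CO`, is new in its C4-N1 double bond. There C4 bears a formal negative charge, the hydroxymethyl group and no hydrogen; N1 bears a formal positive charge, the formyl group and its hydrogen. Geometries from B3LYP-D3(BJ)/def2-SVP; on them electronic energies in the gas phase, barriers from the minimum at the reactant end of the path. This step's barrier reads 84.5 kcal/mol at B3LYP-D3(BJ)/def2-SVP and 88.5 kcal/mol at ωB97M-V/def2-TZVP, a move by +4.0 kcal/mol. Its class, 94 steps computed alike, has a median of +5.3 kcal/mol for that change, with eight of ten from +0.8 kcal/mol to +9.3 kcal/mol: this step lies inside that span. With the median of the class added, the barrier at B3LYP-D3(BJ)/def2-SVP met the one at ωB97M-V/def2-TZVP within 4.5 kcal/mol in eight of ten or more of the counted steps; the same sum and allowance serve for a next step computed alike. This step's own two misses: 4.0 kcal/mol with nothing added, 1.3 kcal/mol with the median added (89.8 kcal/mol against 88.5 kcal/mol); the second is within the allowance. The 94 steps counted include this step.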